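The question is which bonds change in the step `CCC/[C:5]([CH-:7][N+:2]#[C:8]C)=[N:4]\C>>CCC[c:5]1[cH:7][n:2][c:8](C)[n:4]1C`, between which atoms, and how high the calculation puts its barrier.

In the reactant `CCC/[C:5]([CH-:7][N+:2]#[C:8]C)=[N:4]\C`, C5 bears a propyl group and is joined by a double bond to N4, which bears a methyl group. C5 is also bonded to C7, a carbon with one hydrogen and the formal negative charge. C7 is bonded to N2, which carries the formal positive charge and has no substituent; N2 is joined by a triple bond to C8, and C8 bears a methyl group. The reacting atoms thus form an open chain in the order N4, C5, C7, N2, C8, with a methyl group on each end.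

The step drawn here, read from left to right, is a ring closure of a C-imidoyl nitrile ylide to an imidazole.

The two ends of that chain, N4 and C8, are the atoms that meet. C8-N4 is the new bond, and it closes the ring. No bond breaks in the step as drawn. The other three bonds keep their atoms and change their order. C7-C5 rises to a double bond. C5-N4 drops to a single bond. C8-N2, a triple bond in the reactant, drops to a double bond. The propyl group on C5, the hydrogen on C7 and the methyl group on C8 stay where they are. The product `CCC[c:5]1[cH:7][n:2][c:8](C)[n:4]1C` is a neutral five-membered ring, in which N4 is bonded to C5, to C8 and to its methyl group, and C8 stands between the two nitrogens.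

Both barriers are electronic energies in the gas phase, counted from the reactant at its lowest located minimum, on geometries from B3LYP-D3(BJ)/def2-SVP.

This step's barrier reads 2.0 kcal/mol at B3LYP/def2-SVP and 2.6 kcal/mol at B3LYP-D3(BJ)/def2-SVP, a move by +0.6 kcal/mol.

Among the 42 steps of its class computed alike the median move is -0.9 kcal/mol; between -1.2 kcal/mol and 0.0 kcal/mol lie eight of ten: this step lies over the upper end of that span.

Add the class's median to a barrier at B3LYP/def2-SVP: in eight of ten or more of these steps the sum lay within 0.9 kcal/mol of the barrier at B3LYP-D3(BJ)/def2-SVP; on a next step of the class allow for as much.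

On this step itself 2.0 kcal/mol with the median added gives 1.1 kcal/mol, 1.5 kcal/mol from the 2.6 kcal/mol at B3LYP-D3(BJ)/def2-SVP: outside that allowance; taken as it is, the barrier at B3LYP/def2-SVP misses that at B3LYP-D3(BJ)/def2-SVP by 0.6 kcal/mol; this step is itself among the 42 steps counted.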